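Look at the drawn structures before anything else. One reactant is an anion: a sulfur with a formal negative charge, carrying one methyl group. The other is a methyl ester whose carbonyl carbon is joined to a methylene carbon, and that methylene carbon carries a chlorine. For names, partner A is `C[S-:5]`, which bears S5, and partner B is `COC(=O)[CH2:9][Cl:6]`, which bears Cl6 and C9. What has to happen? The bond S5-C9 forms, the bond C9-Cl6 breaks, and Cl6 leaves as an anion. The carbonyl of the ester group sits directly next to C9.

What would you say with no computer at hand? A forecaster who saw only the structures expected sulfur to come in opposite the chlorine. The forecaster reasoned that the neighbouring carbonyl could take up electron density gathering at the reacting carbon, and that this should ease the climb. It thought the anion would stay reactive in a polar aprotic medium. For the geometry, the forecaster pictured a stretched contact from sulfur to carbon, since sulfur was thought to form long bonds to carbon. The bond to chlorine should, in the forecaster's view, be lengthened by a smaller amount. It reasoned that the bond to sulfur would be the further along of the two.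

Now to the saddle point itself. How long are the two bonds there? The optimised structure has lengths of 2.71 Å for S5-C9 and 2.11 Å for C9-Cl6 at the transition state. For scale, the path begins with C9-Cl6 measuring 1.85 Å at the reactant end of the path and ends with S5-C9 measuring 1.83 Å at the product end of the path. On the sulfur side, the blind forecast of 2.40 Å for S5-C9 at the transition state was 0.31 Å too short. The forecast of 2.30 Å for C9-Cl6 was 0.19 Å too long.

How far has each bond come? A word on terms: by bond order is meant the Wiberg bond order in the IAO basis, by charge the IAO charge, at B3LYP-D3(BJ)/ma-def2-SVP (with p functions on hydrogen). In the calculation S5-C9 stands at 23% of its change in bond order at the transition state, and C9-Cl6 stands at 33% of its change in bond order. Where does that place the saddle point between the two ends? Here the transition state is early. As to which bond has the lead, the blind forecast that S5-C9 would be further along than C9-Cl6 at the transition state has the numbers leaning against it: they put C9-Cl6 ahead, though not by enough on every measure for a firm call.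

Which partner hands over electrons on the way up? Sulfur carries -0.82 e on S5 at the reactant end of the path and -0.56 e on S5 at the transition state. For the molecule as a whole, partner A has given up 0.38 e of charge at the transition state.

Only now do you ask about energy, and you need the convention: the level is ωB97M-V/def2-TZVP//B3LYP-D3(BJ)/ma-def2-SVP (with p functions on hydrogen) in a conductor-like polarizable continuum model of acetonitrile and the energies are given in enthalpy, unless something else is named; a barrier is counted from the separated molecules; the geometries were optimised in that medium too. Where does the step end? The two sides are separated by a -35.8 kcal/mol reaction energy in enthalpy between the separate, relaxed molecules of the two sides at ωB97M-V/def2-TZVP//B3LYP-D3(BJ)/ma-def2-SVP (with p functions on hydrogen) in a conductor-like polarizable continuum model of acetonitrile. How high is the climb? The computed answer is a 4.7 kcal/mol barrier in enthalpy above the separated molecules at ωB97M-V/def2-TZVP//B3LYP-D3(BJ)/ma-def2-SVP (with p functions on hydrogen) in a conductor-like polarizable continuum model of acetonitrile. Regarding that height, the blind forecast of 12.0 kcal/mol for the barrier in enthalpy above the separated molecules at ωB97M-V/def2-TZVP//B3LYP-D3(BJ)/ma-def2-SVP (with p functions on hydrogen) in a conductor-like polarizable continuum model of acetonitrile was 7.3 kcal/mol too high.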